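`C[C:9](C)=[S+:6][O-:4].CC(C)(C)C[C:5]#[CH:3]`

Let us draw the ring of five atoms in which the bonds change, C9, S6, O4, C3 and C5, in the step `C[C:9](C)=[S+:6][O-:4].CC(C)(C)C[C:5]#[CH:3]>>CC(C)(C)C[C:5]1=[CH:3][O:4][S:6][C:9]1(C)C`. The step drawn here, read from left to right, is a 1,3-dipolar cycloaddition of a sulfine (a thiocarbonyl oxide) to an alkyne.

On the left, C9 carries two methyl groups and a double bond to S6, which bears the positive formal charge, and O4 on S6 bears the negative one. The other molecule ends in C5 and C3, joined by a triple bond. C3 holds a hydrogen, and C5 holds a methylene group with a tert-butyl group on it. Two bonds form, C9-C5 and O4-C3, and that closes the ring. C9-S6 drops to a single bond. C5-C3 is triple on the left and double on the right.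

Now a plain matter. How high is the saddle point of this step, and when a colleague says "the barrier", which quantity is meant? How far do the candidates lie from one another?

What follows is electronic energy at ωB97M-V/def2-TZVP on geometries from B3LYP-D3(BJ)/def2-SVP in the gas phase wherever nothing else is named, with each barrier counted from the separated molecules. Our reference number is then a 25.8 kcal/mol barrier in electronic energy above the separated molecules at ωB97M-V/def2-TZVP//B3LYP-D3(BJ)/def2-SVP in the gas phase.

We walk along the kinds of energy, one at a time, with the same stationary points. Zero-point energy comes in, and we write down a 26.9 kcal/mol barrier in electronic energy with zero-point energy above the separated molecules at ωB97M-V/def2-TZVP//B3LYP-D3(BJ)/def2-SVP in the gas phase. The entry for enthalpy on the board is a 26.4 kcal/mol barrier in enthalpy above the separated molecules at ωB97M-V/def2-TZVP//B3LYP-D3(BJ)/def2-SVP in the gas phase. The free energy of activation is the difference in free energy between the transition state and the reactants in their standard state, the quantity that enters the rate constant of transition state theory. In its plain harmonic form, the calculation has a 39.9 kcal/mol barrier in free energy (harmonic, 1 atm) above the separated molecules at ωB97M-V/def2-TZVP//B3LYP-D3(BJ)/def2-SVP in the gas phase. Treating the low modes after Grimme, we have a 40.7 kcal/mol barrier in free energy (low modes after Grimme, 1 atm) above the separated molecules at ωB97M-V/def2-TZVP//B3LYP-D3(BJ)/def2-SVP in the gas phase. The standard state is the remaining choice on the board. For the other standard state we get a 38.0 kcal/mol barrier in free energy (harmonic, 1 M) above the separated molecules at ωB97M-V/def2-TZVP//B3LYP-D3(BJ)/def2-SVP in the gas phase and a 38.8 kcal/mol barrier in free energy (low modes after Grimme, 1 M) above the separated molecules at ωB97M-V/def2-TZVP//B3LYP-D3(BJ)/def2-SVP in the gas phase.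

We write the same walk as shifts too. Going from electronic energy to electronic energy with zero-point energy at B3LYP-D3(BJ)/def2-SVP in the gas phase raises the barrier, counted from the separated molecules, by 1.1 kcal/mol. Going from electronic energy to free energy (harmonic, 1 M) at B3LYP-D3(BJ)/def2-SVP in the gas phase raises the barrier, counted from the separated molecules, by 12.2 kcal/mol.

Now we keep the geometries and change the method. With the saddle point and the minima on both sides kept as optimised at B3LYP-D3(BJ)/def2-SVP, the barrier in electronic energy above the separated molecules in the gas phase comes to 15.9 kcal/mol at B3LYP-D3(BJ)/def2-SVP, 24.7 kcal/mol at B3LYP/6-31G(d), 24.0 kcal/mol at B3LYP-D3(BJ)/def2-TZVP, 18.6 kcal/mol at M06-2X/6-31G(d) and 25.8 kcal/mol at ωB97M-V/def2-TZVP. We can also write each entry as a shift. Set against B3LYP-D3(BJ)/def2-SVP, B3LYP/6-31G(d)//B3LYP-D3(BJ)/def2-SVP raises the barrier, counted from the separated molecules, by 8.8 kcal/mol, both in electronic energy in the gas phase. Likewise, set against B3LYP-D3(BJ)/def2-SVP, B3LYP-D3(BJ)/def2-TZVP//B3LYP-D3(BJ)/def2-SVP raises the barrier, counted from the separated molecules, by 8.1 kcal/mol, both in electronic energy in the gas phase. And set against B3LYP-D3(BJ)/def2-SVP, M06-2X/6-31G(d)//B3LYP-D3(BJ)/def2-SVP raises the barrier, counted from the separated molecules, by 2.7 kcal/mol, both in electronic energy in the gas phase.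

Where does the step lead? The product is the ring drawn on the right, with O4 on C3, C9 on C5 and S6 between O4 and C9. The step has a reaction energy of -37.4 kcal/mol in electronic energy between the minima at the two ends of the path at ωB97M-V/def2-TZVP//B3LYP-D3(BJ)/def2-SVP in the gas phase. The path shows a reaction energy of -46.1 kcal/mol in electronic energy between the minima at the two ends of the path at B3LYP-D3(BJ)/def2-SVP in the gas phase.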